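`CC(=O)[N-:3]/[N+:8](C)=[N:7]/C(F)F.CC(=O)[C:6]#[CH:5]`

Two new bonds have to be made, N7-C6 and N3-C5, and two drawn multiple bonds have to give up one bond each, N7-N8 and C6-C5, in `CC(=O)[N-:3]/[N+:8](C)=[N:7]/C(F)F.CC(=O)[C:6]#[CH:5]>>CC(=O)[N:3]1[N:8](C)[N:7](C(F)F)[C:6](C(C)=O)=[CH:5]1`. As drawn, from left to right, this step is a 1,3-dipolar cycloaddition of an azimine to an alkyne. Take the nitrogen partner as a chain of three atoms: N3, N8, N7. N3 is one end of the chain; it carries the formal negative charge and an acetyl group. N8 is the middle atom; it carries the formal positive charge and a methyl group, and it is joined to N3 by a single bond and to N7 by a double bond. N7 is the other end of the chain and bears a difluoromethyl group. The alkyne partner is a small molecule: a terminal triple bond, C6-C5, with an acetyl group on C6 and a hydrogen on C5. Each end of the nitrogen chain bonds to one alkyne carbon. N7 bonds to C6, the carbon with the acetyl group, and N3 bonds to C5, the carbon with the hydrogen. N7-N8 drops to a single bond. C6-C5 drops to a double bond. N3-N8 is drawn as a single bond on both sides of the arrow. The product is a neutral five-membered ring of three nitrogens in a row and two carbons, with the formal charges gone and the one ring double bond between C6 and C5. Both barriers are electronic energies in the gas phase, counted from the separated molecules, on geometries from B3LYP-D3(BJ)/def2-SVP. This step's barrier reads 2.9 kcal/mol at B3LYP-D3(BJ)/def2-SVP and 10.2 kcal/mol at ωB97M-V/def2-TZVP, a move by +7.3 kcal/mol. Its class, 255 steps computed alike, has a median of +6.0 kcal/mol for that change, with eight of ten from +3.8 kcal/mol to +7.3 kcal/mol: this step lies at the upper edge of that span. In eight of ten or more of these steps the class's median, added to the barrier at B3LYP-D3(BJ)/def2-SVP, gave the barrier at ωB97M-V/def2-TZVP to within 2.2 kcal/mol: on a next step of the class computed alike allow for that much. On this step itself 2.9 kcal/mol with the median added gives 8.9 kcal/mol, 1.3 kcal/mol from the 10.2 kcal/mol at ωB97M-V/def2-TZVP: within that allowance.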